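`CN(C)C(=O)[CH:1]=[N+:2]=[N-:3].COC[C:8]#[N:4]`

What happens, bond by bond, when this diazo compound meets this nitrile?

Let us begin with the ring of five atoms in which the bonds change: C1, N2, N3, N4 and C8. The reaction as drawn is `CN(C)C(=O)[CH:1]=[N+:2]=[N-:3].COC[C:8]#[N:4]>>COC[C:8]1=[N:4][N:3]=[N:2][C@@H:1]1C(=O)N(C)C`. As drawn, from left to right, this step is a 1,3-dipolar cycloaddition of a diazo compound to a nitrile.

Read the left-hand side atom by atom. In `CN(C)C(=O)[CH:1]=[N+:2]=[N-:3]`, C1 carries one hydrogen and the carbonyl carbon of the dimethylamide group, and it is double-bonded to N2. N2 stands between C1 and N3 and is drawn with the positive charge. N3 is the terminal nitrogen and is drawn with the negative charge. In `COC[C:8]#[N:4]`, C8 is the carbon of the cyano group and N4 is its nitrogen. The methoxymethyl group stands on C8.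

Now read the right-hand side. Going round the ring, the atoms run C1, N2, N3, N4, C8 and back to C1, and the formal charges are gone. Two bonds form: C1-C8 and N3-N4. C1-N2 drops to a single bond. C8-N4 is drawn triple on the left and double on the right. N2-N3 is drawn double on both sides.

Two conventions are needed for the walk along the path. Barriers are counted from the complex of the two partners; unless something else is named they are given in electronic energy, in the gas phase, at B3LYP-D3(BJ)/def2-SVP. By bond order is meant the Wiberg bond order in the IAO basis.

Take the atoms of the two new bonds, C1-C8 and N3-N4, at a point on the climb. At 25% of the stretch of the path in which the bonds change the electronic energy at B3LYP-D3(BJ)/def2-SVP in the gas phase is 23.3 kcal/mol above the complex of the two partners, with C1-C8 at 2.21 Å (bond order 0.21), N3-N4 at 2.43 Å (0.13).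

How high is the top of the climb? The calculation gives a barrier of 27.3 kcal/mol in electronic energy above the complex of the two partners at B3LYP-D3(BJ)/def2-SVP in the gas phase. Beside it stands a barrier of 29.0 kcal/mol in electronic energy above the complex of the two partners at ωB97M-V/def2-TZVP//B3LYP-D3(BJ)/def2-SVP in the gas phase.

Where does the transition state lie? The transition state lies at 41% of the stretch of the path in which the bonds change. The path runs in one stage.

How far along is the transition state by bond order? The two forming bonds have made 37% of their change in bond order at the transition state, on average: by that measure (under 40% early, over 60% late) it is early; where it lies on the way, in per cent of the stretch, is another measure.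

Turn back to C1-C8 and N3-N4, now on the other side of the transition state. At 75% of the stretch of the path in which the bonds change the electronic energy at B3LYP-D3(BJ)/def2-SVP in the gas phase is 15.6 kcal/mol above the complex of the two partners, with C1-C8 at 1.56 Å (bond order 0.90), N3-N4 at 1.93 Å (0.67).

At 75% of that stretch the path is not yet at its end: the energy there lies 13.0 kcal/mol above the minimum at the product end of the path. The step has a reaction energy of 2.6 kcal/mol in electronic energy between the minima at the two ends of the path at B3LYP-D3(BJ)/def2-SVP in the gas phase. This step's reaction energy is better taken from ωB97M-V/def2-TZVP, which on the same geometries gives -3.2 kcal/mol. Whether the step is uphill or downhill therefore depends on the level.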